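`COC(=O)C[N:5]=[N+:3]=[N-:4].S=[C:9]=[N:1]c1ccccc1`

Exam question: follow this azide and this isothiocyanate along the reaction path, from the bonds that change to the barrier and the reaction energy.

The ring in which the bonds change has five atoms, N5, N3 and N4 from the azide, N1 and C9 from the isothiocyanate, and the reaction as drawn is `COC(=O)C[N:5]=[N+:3]=[N-:4].S=[C:9]=[N:1]c1ccccc1>>COC(=O)C[n:5]1[n:3][n:4][n:1](-c2ccccc2)[c:9]1=S`. The step drawn here, read from left to right, is a 1,3-dipolar cycloaddition of an organic azide to an isothiocyanate. This way round at the carbon-nitrogen double bond is one of several ways in which these two partners could add: at either double bond of the isothiocyanate group, and either way round at each; calculation alone does not settle which way such partners take in an experiment.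

In the azide `COC(=O)C[N:5]=[N+:3]=[N-:4]`, N5 carries the methylene carbon that leads to the ester group, N3 is the central nitrogen with the formal positive charge, and N4 is the terminal nitrogen with the formal negative charge. In the isothiocyanate `S=[C:9]=[N:1]c1ccccc1`, C9 is the central carbon, double-bonded to sulfur on one side and to N1 on the other, and N1 carries the phenyl ring. The product `COC(=O)C[n:5]1[n:3][n:4][n:1](-c2ccccc2)[c:9]1=S` holds a ring of five atoms, four of them nitrogen and one carbon, with sulfur double-bonded to that carbon. Two bonds form to close it: N5-C9 joins the substituted azide nitrogen to the carbon, and N4-N1 joins the terminal azide nitrogen to the nitrogen that bears the phenyl ring. C9-N1 drops to a single bond, and so does N5-N3.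

The bond orders are of Wiberg's kind, in the IAO basis. Unless something else is named, barriers are counted from the complex of the two partners and given in electronic energy, in the gas phase, at B3LYP-D3(BJ)/def2-SVP.

Look at N5-C9 and N4-N1: at 2% of the stretch of the path in which the bonds change, the electronic energy at B3LYP-D3(BJ)/def2-SVP in the gas phase is 18.0 kcal/mol above the complex of the two partners, with N5-C9 at 2.32 Å (bond order 0.11), N4-N1 at 2.86 Å (0.01). With N5-C9 and N4-N1 both forming, where does the transition state lie? The transition state lies at 41% of the stretch of the path in which the bonds change. How high is the barrier to closing N5-C9 and N4-N1? The calculation gives a barrier of 27.9 kcal/mol at B3LYP-D3(BJ)/def2-SVP in the gas phase, in electronic energy, above the complex of the two partners. For the same pair of bonds N5-C9 and N4-N1, a further calculation gives a barrier of 28.4 kcal/mol at ωB97M-V/def2-TZVP//B3LYP-D3(BJ)/def2-SVP in the gas phase, in electronic energy, above the complex of the two partners.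

How far have N5-C9 and N4-N1 come at the transition state? At the transition state the two forming bonds stand, on average, at 31% of their change in bond order; under 40% counts as early and over 60% as late, so it is early; the per cent of the stretch measures something else, the place on the way. Do N5-C9 and N4-N1 change together or one after the other? Along the path N4-N1 lags behind N5-C9. N5-C9 reaches half of its change at 41% of the stretch of the path in which the bonds change, and N4-N1 reaches half of its change at 68% of that stretch. Along the path the bonds change in one stage.

Look again at N5-C9 and N4-N1: at 76% of the stretch of the path in which the bonds change, the electronic energy at B3LYP-D3(BJ)/def2-SVP in the gas phase is 11.8 kcal/mol above the complex of the two partners, with N5-C9 at 1.45 Å (bond order 1.00), N4-N1 at 1.87 Å (0.70). The point at 76% of that stretch is not the path's end: its energy stands 29.6 kcal/mol above the minimum at the product end of the path. The step comes with a -17.8 kcal/mol reaction energy at B3LYP-D3(BJ)/def2-SVP in the gas phase, in electronic energy, between the minima at the two ends of the path.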